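Look first at the groups around the reacting atoms, as drawn: `CC[C:8](=[C:3]=[O:1])[C:10](C)=[O:4].C[CH:7]=[O:2]>>CC[C:8]1=[C:10](C)[O:4][C@@H:7](C)[O:2][C:3]1=[O:1]`. In the left-hand molecule, C8 carries an ethyl group and sits between the ketene carbon C3 and C10. C10 carries a methyl group and the ketone oxygen O4, and C3 carries the ketene oxygen O1. The other molecule is an aldehyde: C7 has a methyl group, a hydrogen and the oxygen O2.

As drawn, from left to right, this step is a [4+2] cycloaddition of an alpha-oxoketene with a carbonyl compound to a 1,3-dioxin-4-one.

Two bonds form: O4-C7 and C3-O2. The product is a six-membered ring with two ring oxygens and a ring carbonyl. C10-C8 rises to a double bond. O4-C10 drops to a single bond, C8-C3 drops to a single bond, and C7-O2 drops to a single bond.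

From these structures one would expect the aldehyde oxygen to add easily to C3. The forecaster reasoned that O4 should serve as a reasonable nucleophilic end toward C7. It expected the two molecules to match well. The forecaster reasoned that the cost of the climb should lie mainly in bending the ketene and aligning the orbitals. The forecaster also reasoned that the ketene carbon-carbon pi bond and the aldehyde pi bond should give way to two carbon-oxygen sigma bonds. It expected that exchange to be favourable, with the product clearly below the separated molecules.

How high is the climb to the saddle point? What follows is electronic energy at ωB97M-V/def2-TZVP on geometries from B3LYP-D3(BJ)/def2-SVP in the gas phase wherever nothing else is named, with each barrier counted from the separated molecules. The calculation arrives at a barrier in electronic energy above the separated molecules at ωB97M-V/def2-TZVP//B3LYP-D3(BJ)/def2-SVP in the gas phase that comes to 6.3 kcal/mol. The blind forecast of 12.0 kcal/mol for the barrier in electronic energy above the separated molecules at ωB97M-V/def2-TZVP//B3LYP-D3(BJ)/def2-SVP in the gas phase lies 5.7 kcal/mol over the calculated value.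

Now the same structures at other levels. With the saddle point and the minima on both sides kept as optimised at B3LYP-D3(BJ)/def2-SVP, the barrier in electronic energy above the separated molecules in the gas phase comes to 2.1 kcal/mol at B3LYP-D3(BJ)/def2-SVP, 7.6 kcal/mol at B3LYP/6-31G(d), 7.9 kcal/mol at M06-2X/def2-TZVP, 5.7 kcal/mol at PBE0-D3(BJ)/def2-TZVP and 6.3 kcal/mol at ωB97M-V/def2-TZVP. Taking the geometry's own level as the starting line, in electronic energy in the gas phase, the change from B3LYP-D3(BJ)/def2-SVP to B3LYP/6-31G(d)//B3LYP-D3(BJ)/def2-SVP raises the barrier, counted from the separated molecules, by 5.5 kcal/mol. Next, in electronic energy in the gas phase, the change from B3LYP-D3(BJ)/def2-SVP to M06-2X/def2-TZVP//B3LYP-D3(BJ)/def2-SVP raises the barrier, counted from the separated molecules, by 5.8 kcal/mol. The third comparison reads the same way: in electronic energy in the gas phase, the change from B3LYP-D3(BJ)/def2-SVP to PBE0-D3(BJ)/def2-TZVP//B3LYP-D3(BJ)/def2-SVP raises the barrier, counted from the separated molecules, by 3.6 kcal/mol.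

Solvent comes in at the end. Going from the gas phase to a conductor-like polarizable continuum model of toluene at B3LYP-D3(BJ)/def2-SVP, in electronic energy, raises the barrier, counted from the separated molecules, by 1.6 kcal/mol, and going from the gas phase to the SMD (solvation model based on density) continuum model of toluene at B3LYP-D3(BJ)/def2-SVP, in electronic energy, raises the barrier, counted from the separated molecules, by 1.6 kcal/mol. Then going from the gas phase to a conductor-like polarizable continuum model of acetonitrile at B3LYP-D3(BJ)/def2-SVP, in electronic energy, raises the barrier, counted from the separated molecules, by 2.9 kcal/mol, and going from the gas phase to the SMD (solvation model based on density) continuum model of acetonitrile at B3LYP-D3(BJ)/def2-SVP, in electronic energy, raises the barrier, counted from the separated molecules, by 2.4 kcal/mol.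

That leaves the ring itself. The path ends with a reaction energy in electronic energy between the minima at the two ends of the path at ωB97M-V/def2-TZVP//B3LYP-D3(BJ)/def2-SVP in the gas phase that comes to -29.5 kcal/mol. It also shows a reaction energy in electronic energy between the minima at the two ends of the path at B3LYP-D3(BJ)/def2-SVP in the gas phase that comes to -29.2 kcal/mol. The step has a reaction energy in electronic energy between the separate, relaxed molecules of the two sides at ωB97M-V/def2-TZVP//B3LYP-D3(BJ)/def2-SVP in the gas phase that comes to -33.5 kcal/mol. The blind forecast of -22.0 kcal/mol for the reaction energy in electronic energy between the separate, relaxed molecules of the two sides at ωB97M-V/def2-TZVP//B3LYP-D3(BJ)/def2-SVP in the gas phase lies 11.5 kcal/mol over the calculated value.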